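I begin with what the forecaster could see: the drawn structures, the bonds that change, and the setting of the calculation. It could see no number. I read the structures first. The step as drawn: `C1=C([C@@H](CCC2=CCOC2=O)[C@@]2(C)[C@H](C1)[C@]([C@@H](CC2)O)(C)CO)C[N:9](Cc1ccccc1)CCC[CH2:3][Br:1]>>C1[N+:9]([CH2:3]CC1)(CC1=CC[C@@H]2[C@@]([C@@H](CC[C@]2([C@@H]1CCC1=CCOC1=O)C)O)(CO)C)Cc1ccccc1.[Br-:1]`. In kind, the step is a cyclisation in which an amine expels bromide from its own chain. N9 carries a benzyl group, a methylene link to the skeleton, and a chain of four carbons. That chain ends in C3, which bears Br1. N9-C3 forms. C3-Br1 breaks. The product is a cation with a five-membered ring, and bromide is the anion.

Now the forecast. The forecaster reasoned that two neutral groups become a cation and an anion. It reasoned that in the gas phase only the attraction between the developing ions would stabilise that separation. The forecaster expected a late transition state for that reason. The short chain should bend the angle at C3 from ideal and cost some energy. The forecaster thought the nitrogen a fairly good nucleophile. It judged that the tether should place the barrier toward the lower part of the range for simple amines with methyl halides. The forecaster expected the carbon-bromine bond to be well stretched. It expected the nitrogen-carbon bond to be moderately longer than its final length.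

I turn to the calculation. A neural network potential named OrbMol v2 produced the energies and coordinates. Numbers mean gas-phase electronic energy, counted from the minimum on the reactant side. I want the energy balance of the step, and then the height of the climb. The step has a reaction energy of 7.7 kcal/mol, from start to end of the path, the products lying together as an ion pair. For the climb, the computation yields a 31.0 kcal/mol barrier. The blind guess of 23.0 kcal/mol for the barrier was 8.0 kcal/mol too low. The path started from a single starting conformer.

Bond orders come next. The Wiberg bond orders come from GFN2-xTB. Both changing bonds appear in one picture here: an N9-C3 bond order of 0.31 in the transition state and a C3-Br1 bond order of 0.57. These bond orders put the transition state earlier than the forecaster expected.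

Now the lengths, one bond at a time. I take the new bond first. Its computed values are N9-C3 at 1.51 Å in the path's last minimum and N9-C3 at 2.06 Å at the saddle point. The guess of 2.02 Å for N9-C3 turned out 0.04 Å too short. The bond that breaks remains. Here the optimised structures have a C3-Br1 distance of 1.95 Å at the path's reactant end and C3-Br1 at 2.48 Å in the transition structure. The guess of 2.58 Å for C3-Br1 lay 0.10 Å too long. The potential mimics ωB97M-V in def2-TZVPD. The uphill reaction energy belongs to the gas phase. A polar solvent stabilises the ammonium and bromide ions, and there such a ring closure runs downhill.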